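Question: for the step `C[CH:6]([O:2]N)[CH2:3][OH:9]>>C[CH:6]([OH:9])[CH2:3][O:2]N`, how high is the barrier, how long are the two new carbon-oxygen bonds at the saddle point, and where on the path does the saddle point sit?

The forecaster pictured both oxygen groups trading places across the neighbouring carbons in one motion. As drawn, the reactant `C[CH:6]([CH2:3][OH:9])[O:2]N` carries the aminooxy oxygen O2 on the secondary carbon C6 and the hydroxyl oxygen O9 on the primary carbon C3. The product `C[CH:6]([OH:9])[CH2:3][O:2]N` has the two oxygens exchanged. C6-O9 forms and C3-O2 forms. C6-O2 breaks and C3-O9 breaks. The reacting atoms C6, O2, C3 and O9 make up a ring of four atoms at the transition state.

The forecaster reasoned that each oxygen would have to bridge the two carbons while the other does the same. It thought that the lone pairs of one oxygen could do little to ease the departure of the other. The forecaster judged that neither group is apt at bridging, and it reasoned that oxygen groups cling to carbon. Stretching two such bonds while two others are only beginning to form should therefore be costly, so a barrier beyond thermal reach was expected. On the energy balance, the forecaster argued that reactant and product carry the same kinds of group on exchanged positions. From that balance it inferred that the transition state should be central. The partial bonds were expected to be strongly stretched. The forecaster thought that the bond forming to the primary carbon would be the shorter of the two new ones, and it expected the gap between them to be small.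

Now the calculated answer, geometry to begin with. The two bonds that must go start from ordinary single-bond values: the optimised reactant has C6-O2 at 1.42 Å at the reactant end of the path and C3-O9 at 1.41 Å. At the saddle point the bond from the hydroxyl oxygen to the secondary carbon is found as C6-O9 at 1.94 Å at the transition state. On this length, the forecast of 1.98 Å for C6-O9 is 0.04 Å longer than the calculated value and counts as a hit. The partner bond, from the aminooxy oxygen to the primary carbon, appears as C3-O2 at 1.98 Å. The forecast of 1.96 Å for C3-O2 is 0.02 Å shorter than the calculated value and counts as a hit. The two departing bonds complete the four-membered ring, and here C3-O9 at the transition state, 1.88 Å, is shorter than C6-O2, 2.05 Å.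

The next part of the question is how far each bond has changed. A convention is needed for that: bond orders are Wiberg bond orders in the IAO basis and charges are IAO charges, at B3LYP-D3(BJ)/def2-SVP. For the bonds being made, the bond order of C6-O9 at the transition state, 0.40, and that of C3-O2, 0.35, are about the same. For the bonds being given up, the bond order of C6-O2 at the transition state, 0.31, is smaller than that of C3-O9, 0.45. Expressed as progress, C6-O2 has covered 69% of the way to its product bond order at the transition state, while C3-O2 has covered 35% of the way to its product bond order. The course of the reaction can be stated in two clauses: the path has a single stage, and along the path C6-O9 and C3-O2 change together. The saddle point also carries a synchronicity of 0.83 at the transition state. Over the whole ring, on average the four forming and breaking bonds stand at 50% of their change in bond order at the transition state. As to its place on the path, the blind forecast that the transition state would be central holds: this is a central transition state.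

The charges on the two oxygens can be followed from the reactant to the saddle point. O2 goes from -0.34 e on O2 at the reactant end of the path to -0.48 e on O2 at the transition state. O9 goes from -0.53 e on O9 at the reactant end of the path to -0.62 e on O9 at the transition state.

What remains is the energy. For everything that comes now, the level is ωB97M-V/def2-TZVP//B3LYP-D3(BJ)/def2-SVP in the gas phase and the energies are given in electronic energy, unless something else is named; a barrier is counted from the minimum at the reactant end of the path. The balance between the two isomers is a 0.0 kcal/mol reaction energy in electronic energy between the minima at the two ends of the path at ωB97M-V/def2-TZVP//B3LYP-D3(BJ)/def2-SVP in the gas phase. Two other functionals frame the climb. One gives a barrier of 82.9 kcal/mol in electronic energy above the minimum at the reactant end of the path at B3LYP-D3(BJ)/def2-SVP in the gas phase. Another gives a barrier of 91.5 kcal/mol in electronic energy above the minimum at the reactant end of the path at M06-2X/def2-TZVP//B3LYP-D3(BJ)/def2-SVP in the gas phase. The answer to the opening part of the question is a barrier of 85.5 kcal/mol in electronic energy above the minimum at the reactant end of the path at ωB97M-V/def2-TZVP//B3LYP-D3(BJ)/def2-SVP in the gas phase. Against that value, the blind forecast of 65.0 kcal/mol for the barrier in electronic energy above the minimum at the reactant end of the path at ωB97M-V/def2-TZVP//B3LYP-D3(BJ)/def2-SVP in the gas phase lies 20.5 kcal/mol under the calculated value.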